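How high is the barrier of this step? Before the answer, take the drawing.

`[Pd:2]<-1(<-[CH:3](=[CH2:6]1)C#N)(<-[P:1](C1CCCCC1)(C1CCCCC1)C1CCCCC1)([c:5]1[nH]c(-c2c3nc([nH]c3ccn2)N)c(c1Br)Br)[Br:4]>>[Pd:2]<-1([C@H:3](C#N)[CH2:6][c:5]21[nH]c(c(c2Br)Br)-c1c2nc(N)[nH]c2ccn1)([Br:4])<-[P:1](C1CCCCC1)(C1CCCCC1)C1CCCCC1`

Behind both energies and geometries stands OrbMol v2 (a neural network potential). An arrow shows a ligand atom that lends electrons to the metal, and neighbouring carbons with arrows are held side-on as one unit. What sits on the metal? The ligands on Pd2 at the start include tricyclohexylphosphine and bromide. Pd2 also holds the alkene C3-C6 side-on, with a nitrile group on C3 and hydrogens alone on C6. The aryl group on C5 is a pyrrole ring with bromine atoms on its far carbons, and the ring carbon next to its nitrogen-hydrogen group carries a fused imidazole and pyridine system with an amino group.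

As drawn, the step is an insertion of an alkene into a bond between palladium and an aryl carbon. Which atoms move? As drawn, C5-C6 forms, Pd2-C6 breaks and Pd2-C5 loosens. In the end form, C6 is a methylene link between C3 and the pyrrole ring, and C3 carries Pd2 and the nitrile group. This is one step of the cycle, from a complex taken as already formed.

The drawing gives you connections and leaves questions open. Does C5 let go of the metal? C5 stays on Pd2 at the end in a looser hold, drawn as an arrow. What lies opposite what on the metal? On Pd2, C5 lies opposite Br4 at the start and C3 opposite P1 at the end, and no rearranged form was calculated. How does the alkene lie at the start? At the start the alkene already lies near the plane of the other ligands, and the cost of turning it from an upright form is not counted.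

Now take the shape at the three points. How far apart are C5 and C6 before they join? C5-C6 is 2.75 Å at the start, 2.00 Å in the transition state and 1.52 Å at the end. What does the metal do with C5 on the way up? Pd2-C5 passes from 2.00 Å at the start to 2.05 Å at the transition state. And with C6? Pd2-C6 passes from 2.42 Å at the start to 2.43 Å at the saddle point and to 2.66 Å at the end. What becomes of the alkene itself? C3-C6 moves from 1.35 Å at the start to 1.42 Å in the transition structure and to 1.52 Å at the end. How does C3 settle on the metal? Pd2-C3 is 2.16 Å in the transition state and 2.05 Å at the end. And the ligands that stay? Pd2-P1 measures 2.33 Å in the transition structure, against 2.30 Å at the start and 2.41 Å at the end. Pd2-Br4 goes from 2.52 Å through 2.49 Å in the transition structure to 2.44 Å.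

OrbMol v2 was fitted to ωB97M-V/def2-TZVPD, and a small network taught at this level on similar steps corrected its electronic energies. Now you can have your answer. Barriers count from the first minimum, as gas-phase electronic energy, where nothing else is named. The path crosses a saddle point 9.4 kcal/mol above the start in electronic energy, and the step asks of you a barrier that comes to 10.3 kcal/mol in free energy (298 K, one atmosphere, Grimme's treatment of low modes). The barrier comes from one initial conformer. And where does the step finish? Counted from the start, the final form is 5.9 kcal/mol lower in electronic energy. The thermal terms were taken from the uncorrected potential. Take the last figure with that in mind: in free energy at 298 K, end minus start is -4.0 kcal/mol.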